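On seeing the structures, the forecaster thought of a migration: a saturated carbon would move from the carbonyl carbon to the alkene carbon on the other side of the ring. The starting material is `N[C:4]1=[CH:6]N[CH2:9][C:1]1=O`, a five-membered ring that holds a ketone, an alkene carrying an amino group, a ring nitrogen and one methylene, C9. With labels the whole change reads `N[C:4]1=[CH:6]N[CH2:9][C:1]1=O>>N[C:4](=[C:1]=O)[CH:6]1N[CH2:9]1`. C9-C6 forms and C9-C1 breaks. The three-membered ring of C6, C9 and the nitrogen is closed by the new bond, and C1 is left outside any ring as the carbonyl end of a ketene. In the drawn structures C1-C4 rises to a double bond and C4-C6 drops to a single bond. The reacting atoms C9, C1, C4 and C6 make up a ring of four atoms at the transition state.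

The forecaster reasoned that the product should cost a great deal of energy, since a relaxed ring with its conjugated ketone would be traded for a three-membered ring and a ketene. It reasoned that a step so costly should have a transition state close to the product in character. The forecaster pictured C9 bridging C1 and C6. It expected the forming bond to be only somewhat stretched beyond an ordinary single bond, and it expected the breaking bond to be clearly elongated. For the barrier, the forecaster argued that it should exceed the cost of the reaction by whatever the reverse ring expansion would need, and it guessed a value on that footing.

Now the geometry from the calculation. The starting ring has a C9-C1 distance of 1.53 Å at the reactant end of the path, and the finished three-membered ring has a C9-C6 distance of 1.49 Å at the product end of the path. Between these two, the calculation gives 1.87 Å for C9-C6 and 2.29 Å for C9-C1 at the transition state. As for the course of the change, the path runs in one stage.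

A word on how the bonding is counted: the charges are IAO charges and the bond orders are of Wiberg's kind, in the IAO basis, at B3LYP-D3(BJ)/def2-SVP. The calculation finds C9-C6 with a bond order of 0.54 at the transition state and C9-C1 with a bond order of 0.27. On the other two bonds of the four-atom ring it finds C1-C4 with a bond order of 1.45 and C4-C6 with a bond order of 1.14. For the pair of bonds at C9, on average the two forming and breaking bonds stand at 63% of their change in bond order.

That leaves the question of how high the climb is. On the convention: energies are given in electronic energy at ωB97M-V/def2-TZVP//B3LYP-D3(BJ)/def2-SVP in the gas phase, unless something else is named, and a barrier is counted from the minimum at the reactant end of the path. The calculation gives a barrier of 85.5 kcal/mol in electronic energy above the minimum at the reactant end of the path at ωB97M-V/def2-TZVP//B3LYP-D3(BJ)/def2-SVP in the gas phase. For the step from ring ketone to ketene it gives a reaction energy of 43.8 kcal/mol in electronic energy between the minima at the two ends of the path at ωB97M-V/def2-TZVP//B3LYP-D3(BJ)/def2-SVP in the gas phase.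

The guesses can now be taken one at a time. On the position of the saddle point: the blind forecast that the transition state would be late holds: the transition state is late. On the new bond: the blind forecast of 1.76 Å for C9-C6 at the transition state came out 0.11 Å too short, which counts as a hit. On the bond that is given up: the forecast of 2.20 Å for C9-C1 came out 0.09 Å too short, which counts as a hit. On the height: the blind forecast of 60.0 kcal/mol for the barrier in electronic energy above the minimum at the reactant end of the path at ωB97M-V/def2-TZVP//B3LYP-D3(BJ)/def2-SVP in the gas phase came out 25.5 kcal/mol too low.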